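`CC(=O)N(C)[C@@H:3](C)[C:6](=O)[N:5]=[N+:4]=[N-:9]`

The forecaster pictured this step as one coupled event, with C3 sliding from C6 onto N5 and dinitrogen departing in the same moment.

Note to self, what the drawing shows before any reasoning. The reactant is `CC(=O)N(C)[C@@H:3](C)[C:6](=O)[N:5]=[N+:4]=[N-:9]`. C3 is a stereocentre carrying a methyl group, a hydrogen and an amide nitrogen, and that nitrogen also bears a methyl group and an acetyl group. C3 is bonded to C6, a carbonyl carbon, and C6 holds the azide chain. In that chain N5 is bonded to C6 and to N4, N4 carries the formal plus charge and N9 the formal minus charge. The amide part is the same on both sides of the arrow. The whole change, with labels: `CC(=O)N(C)[C@@H:3](C)[C:6](=O)[N:5]=[N+:4]=[N-:9]>>CC(=O)N(C)[C@@H:3](C)[N:5]=[C:6]=O.[N:4]#[N:9]`. C3-N5 forms, while C3-C6 and N5-N4 break. In the product C6-N5 rises to a double bond, and N4 and N9 are gone as a free nitrogen molecule with its triple bond.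

As drawn, from left to right, this step is a Curtius rearrangement.

Now the forecast. The forecaster argued that the receiving nitrogen would be electron-deficient at the saddle, which would favour an electron-rich migrating group. It reasoned that the amide nitrogen on C3 would lend some density through its lone pair. The acetyl group on that nitrogen should temper this help. The forecaster mistakenly thought that the carbonyl oxygen should also assist by accepting electrons from the breaking C3-C6 bond, whose electrons in fact move with C3 to N5. The forecaster expected a barrier a little below that of a simple alkyl acyl azide.

For the geometry, the forecaster reasoned that C3-N5 would still be long at the saddle since C3 would have left C6 only partly. It reasoned that N5-N4 would have to stretch for dinitrogen to depart. It pictured N5-N4 as part of the way to rupture and C3-C6 as partly broken. The forecaster concluded that the transition state would be central.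

Now the calculation, one question at a time: the barrier, the bond lengths, the look of the saddle.

Height of the barrier. For later reading, what follows is electronic energy at ωB97M-V/def2-TZVP on geometries from B3LYP-D3(BJ)/def2-SVP in the gas phase wherever nothing else is named, with each barrier counted from the reactant at its lowest located minimum. Keeping the structures of the saddle point and of the minima on both sides as B3LYP-D3(BJ)/def2-SVP gave them, the barrier in electronic energy above the reactant at its lowest located minimum in the gas phase is 33.1 kcal/mol at B3LYP-D3(BJ)/def2-SVP, 28.2 kcal/mol at B3LYP-D3(BJ)/6-31G(d), 28.7 kcal/mol at M06-2X/6-311+G(d,p), 33.1 kcal/mol at PBE0-D3(BJ)/def2-TZVP and 27.5 kcal/mol at ωB97M-V/def2-TZVP. The blind forecast of 26.5 kcal/mol for the barrier in electronic energy above the reactant at its lowest located minimum at ωB97M-V/def2-TZVP//B3LYP-D3(BJ)/def2-SVP in the gas phase lies 1.0 kcal/mol under the calculated value and counts as a hit.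

What does a continuum medium do to this barrier? Going from the gas phase to the SMD (solvation model based on density) continuum model of acetonitrile at B3LYP-D3(BJ)/def2-SVP, in electronic energy, moves the barrier, counted from the reactant at its lowest located minimum, by 0.9 kcal/mol, which counts as about the same. Going from the gas phase to the SMD (solvation model based on density) continuum model of toluene at B3LYP-D3(BJ)/def2-SVP, in electronic energy, moves the barrier, counted from the reactant at its lowest located minimum, by 0.7 kcal/mol, which counts as about the same.

For the whole step the calculation also has a reaction energy in electronic energy between the separate, relaxed molecules of the two sides at ωB97M-V/def2-TZVP//B3LYP-D3(BJ)/def2-SVP in the gas phase that comes to -55.2 kcal/mol.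

Next, the lengths of the three bonds that form or break. Take the new bond. The optimised structures have C3-N5 measuring 1.46 Å at the product end of the path, and C3-N5 measuring 2.27 Å at the transition state. The forecast of 2.10 Å for C3-N5 is 0.17 Å shorter than the calculated value.

The azide chain comes next, with N5-N4 measuring 1.24 Å at the reactant end of the path and N5-N4 measuring 1.73 Å at the transition state. The forecast of 1.62 Å for N5-N4 is 0.11 Å shorter than the calculated value and counts as a hit.

The migrating carbon is also tied to C6, and the calculation has C3-C6 measuring 1.53 Å at the reactant end of the path and C3-C6 measuring 1.64 Å at the transition state.

Lengths give one view of the saddle, and bond orders give another. By bond order is meant the Wiberg bond order in the IAO basis, by charge the IAO charge, at B3LYP-D3(BJ)/def2-SVP. The saddle point carries C3-N5 with a bond order of 0.11 at the transition state, C3-C6 with a bond order of 0.73 and N5-N4 with a bond order of 0.55. Alongside them the structure has C6-N5 with a bond order of 1.48 and N4-N9 with a bond order of 2.82. The bond order of N5-N4 at the transition state, 0.55, is smaller than that of C3-C6, 0.73.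

Charges, each atom at both points. The azide chain shows a charge of 0.36 e on N4 at the reactant end of the path and a charge of 0.15 e on N4 at the transition state. The carbonyl carbon has a charge of 0.42 e on C6 at the reactant end of the path and a charge of 0.40 e on C6 at the transition state.

Last comes the look of the saddle. The path has a single stage. On the scale from reactant to product, C3-N5 stands at 10% of its change in bond order at the transition state, C3-C6 stands at 22% of its change in bond order and N5-N4 stands at 62% of its change in bond order. At the transition state, C3-N5 is less advanced than N5-N4, and at the transition state, C3-C6 is less advanced than N5-N4. Along the path C3-N5 lags behind N5-N4, and along the path N5-N4 changes before C3-C6. On average the three forming and breaking bonds stand at 31% of their change in bond order at the transition state. The blind forecast that the transition state would be central does not hold: this is an early transition state.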